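`[Pd:5]([CH2:4][CH2:3]c1c(/C=N/c2c(n(n(c2C)C)-c2ccccc2)=O)cccc1)(<-[C:1]1N(C(C)=C(C)N1C)C)[Br:2]`

The organic partner is an arylethyl group held on Pd5 through its end carbon C4; the neighbouring carbon C3 carries H3 and a benzene ring, whose adjacent position bears an imine leading to a five-membered pyrazolone ring with a phenyl group on nitrogen. The step reads as follows.

`[Pd:5]([CH2:4][CH2:3]c1c(/C=N/c2c(n(n(c2C)C)-c2ccccc2)=O)cccc1)(<-[C:1]1N(C(C)=C(C)N1C)C)[Br:2]>>[PdH:5]<-1([Br:2])(<-[C:1]2N(C(=C(C)N2C)C)C)<-[CH:3](=[CH2:4]1)c1ccccc1/C=N/c1c(n(n(c1=O)-c1ccccc1)C)C`

The step is the loss of a beta hydrogen from a palladium alkyl to the metal. The ligands of Pd5 at the start include a tetramethyl imidazolylidene carbene and bromide. As drawn, Pd5-H3 forms, and C3-H3 breaks; C3 joins Pd5 as part of the bound alkene. At the start H3 and C3 are held by Pd5 in an agostic contact that is not drawn. At the start C4 stands across Pd5 from C1, at the end the former H3 from Br2, and no rearranged form was examined. Both energies and geometries were taken from the neural network potential OrbMol v2.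

The blind forecast saw the structures, the kind of step and a remark on the starting form, and no number. It held the start to be primed, with H3 already leaning on Pd5, the C3-H3 bond weakened and no arm needing to swing in, and it therefore looked for a small barrier, only the cost of sliding H3 from carbon to metal while C3 moved toward Pd5. It took the carbene C1 opposite the alkyl carbon C4 as a strained pairing of two strong donors that kept Pd5-C4 long and soft, and it judged bromide, opposite H3, weak enough to welcome a hydride there. It counted C3 as benzylic, the developing alkene conjugating with the aryl ring and lowering both saddle and product, and it treated the imine and pyrazolone tail as remote, acting through mild sterics or weak dispersion contacts that might be partly lost. It weighed the product, a hydride with a side-on styrene opposite the carbene, as a trade of a carbon-hydrogen bond and a metal-alkyl bond for a metal-hydride bond and alkene hold, and with the alkene only moderately held by neutral palladium it placed the end slightly uphill. A mildly uphill step pointed it to a late saddle, with Pd5-H3 almost formed and C3-H3 well stretched.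

The calculation answers first with the moving hydrogen. C3-H3 passes from 1.21 Å in the reactant form to 1.63 Å at the transition state. For C3-H3 at the transition state the guess was 1.50 Å, 0.13 Å too short. At the saddle point Pd5-H3 is 1.57 Å, in the product form 1.53 Å. The guess for Pd5-H3 at the saddle point, 1.59 Å, lay 0.02 Å too long. At the transition state the angle C3-H3-Pd5 is 90°, in the product form 68°.

The remaining contacts complete the geometry. Pd5-C3 is 2.32 Å in the reactant form and 2.26 Å at the transition state. Pd5-C4 is 2.01 Å in the reactant form, 2.11 Å in the transition state and 2.26 Å in the product form. C4-C3 reads 1.41 Å in the transition state, against 1.48 Å in the reactant form and 1.36 Å in the product form. At the transition state Pd5-C1 reads 2.07 Å; it is 2.12 Å in the reactant form and 2.01 Å in the product form. Pd5-Br2 moves from 2.47 Å through 2.53 Å at the transition state to 2.58 Å.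

OrbMol v2 imitates ωB97M-V/def2-TZVPD; a small network taught at that level on like steps corrected its electronic energies. The energy profile follows from those corrected values. Counting starts at the starting form, in gas-phase electronic energy. This step has a barrier that comes to 1.3 kcal/mol. The barrier is that of a single initial conformer. The forecast of 6.0 kcal/mol for the barrier turned out 4.7 kcal/mol too high. The end lies 3.8 kcal/mol below the start. The guess for end minus start, 4.0 kcal/mol, lay 7.8 kcal/mol too high. One barrier of the step, forward or back, lies near the method's error. Zero-point energy is left out of the electronic energies, and a hydrogen moves in this step.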